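In `C[C:7]1=[CH:10][CH2:5][CH:9]=[C:2](C(=O)C(F)(F)F)[CH2:3]1>>C[c:7]1[cH:10][cH:5][cH:9][c:2](C(=O)C(F)(F)F)[cH:3]1.[H][H]`, the bonds H5-C5 and C3-H3 have to break and the bond H5-H3 has to form.

The step drawn here, read from left to right, is a loss of dihydrogen from a cyclohexa-1,4-diene to an arene.

The reactant, `C[C:7]1=[CH:10][CH2:5][CH:9]=[C:2](C(=O)C(F)(F)F)[CH2:3]1`, is a six-membered carbon ring with two double bonds in the ring. On the product side stand two molecules: the arene `C[c:7]1[cH:10][cH:5][cH:9][c:2](C(=O)C(F)(F)F)[cH:3]1` and dihydrogen, `[H][H]`. The two hydrogens of the new molecule start on different carbons: H5 on C5 and H3 on C3, two methylene carbons that lie opposite each other in the ring. Each of these carbons carries one further hydrogen. C5 stands between C10 and C9, and C3 stands between C7 and C2. C7 bears the methyl group and C2 bears the trifluoroacetyl group, while C10 and C9 each bear a hydrogen. The two double bonds of the reactant are C10-C7 and C2-C9, and both lose double-bond character. The ring bonds C5-C10, C5-C9, C7-C3 and C3-C2, drawn single in the reactant, gain double-bond character. In the product, H5 and H3 are bonded to each other alone, and C5 and C3 are ring carbons that each bear one hydrogen.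

A reaction energy is the difference between the separate, relaxed molecules of the two sides; the energies are electronic, in the gas phase; one set of geometries, optimised at B3LYP-D3(BJ)/def2-SVP, serves both levels. This step's reaction energy is 0.2 kcal/mol at B3LYP/def2-SVP and 1.4 kcal/mol at B3LYP-D3(BJ)/def2-SVP; that is a shift of +1.2 kcal/mol. Within the class, over 117 counted steps, the shift has a median of +1.3 kcal/mol, eight of ten from +1.2 kcal/mol to +1.9 kcal/mol; this step is among those counted and lies at the lower end of that span. On a further step of the class, the estimate of the reaction energy at B3LYP-D3(BJ)/def2-SVP is the value at B3LYP/def2-SVP plus 1.3 kcal/mol, give or take 0.6 kcal/mol (how far that span reaches from its median); the margin is on the shift between the two levels alone, not on how accurate either level is. This step by the rule: 0.2 kcal/mol plus 1.3 kcal/mol comes to 1.5 kcal/mol; at B3LYP-D3(BJ)/def2-SVP the calculation gives 1.4 kcal/mol; the two values lie 0.1 kcal/mol apart, inside the margin.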